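`COC(=O)[CH:6]=[N+:5]=[N-:4].C[C:9](C)=[CH2:8]`

Two bonds have to be made: C6-C8 forms between the diazo carbon and the methylene end of the alkene, and N4-C9 forms between the terminal nitrogen and the alkene carbon that carries the methyl groups. Nothing in the drawing breaks outright. C6-N5 drops to a single bond, and C8-C9 drops to a single bond. The N5-N4 bond is drawn double in the diazo compound and double again in the ring product. The whole change, with labels on the reacting atoms, is `COC(=O)[CH:6]=[N+:5]=[N-:4].C[C:9](C)=[CH2:8]>>COC(=O)[C@H:6]1[N:5]=[N:4][C:9](C)(C)[CH2:8]1`.

The diazo partner is methyl diazoacetate, `COC(=O)C=[N+]=[N-]`. In its labelled form, `COC(=O)[CH:6]=[N+:5]=[N-:4]`, C6 carries one hydrogen and the methyl ester group, N5 is the central nitrogen with a formal plus charge, and N4 is the terminal nitrogen with a formal minus charge. The alkene is isobutene, `C=C(C)C`, labelled `C[C:9](C)=[CH2:8]`. Its C8 is a bare methylene end with two hydrogens, and its C9 carries two methyl groups and no hydrogen.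

The product is a pyrazoline, `COC(=O)[C@@H:6]1[CH2:8][C:9](C)(C)[N:4]=[N:5]1`, with a ring of five atoms that runs C6, N5, N4, C9, C8 and back to C6. The drawing of this ring has no formal charges. The ester group and the hydrogen stay on C6, which now stands in the ring between N5 and C8 and is the one stereocentre drawn. The two methyl groups stay on C9, which stands between N4 and C8. C8 keeps its two hydrogens as the ring methylene between the ester-bearing carbon and the dimethyl carbon. The two nitrogens sit side by side in the ring, and the ester group stays outside it, untouched.

55 reactions that we have computed ourselves make up a card of this reaction's class: each, as drawn, a 1,3-dipolar cycloaddition of a diazo compound to an alkene, each with a path that joins its two ends; all of them are computed here along the path that bonds the substituted carbon of the alkene to the nitrogen end of the dipole, pair a diazo compound with a 1,1-disubstituted alkene, and vary in the group on the diazo carbon and in the second group on the carbon that bears a methyl group. At ωB97M-V/def2-TZVP//B3LYP-D3(BJ)/def2-SVP in the gas phase, all energies are electronic; a barrier counts from the separated molecules. On the card the middle eight tenths of the barriers run from 11.4 kcal/mol to 22.4 kcal/mol, around a median of 16.9 kcal/mol. Tried on its own members, each left out in turn, the median of the others misses the calculated barrier by 3.8 kcal/mol on the mean; 31% of these estimates lie within two kcal/mol. Made without this reaction, the estimate is 16.7 kcal/mol. Computed for this reaction itself, the barrier is 20.5 kcal/mol. Against the card's middle eight tenths this barrier lies inside the span. The estimate missed by 3.8 kcal/mol, too low; that is about as large as the card's mean error of 3.8 kcal/mol. At the saddle point, for C6-C8 the card's middle eight tenths run from 2.11 Å to 2.24 Å, the card's estimate is 2.19 Å, the calculated length 2.23 Å; for N4-C9 the card's middle eight tenths run from 2.21 Å to 2.47 Å, the card's estimate is 2.33 Å, the calculated length 2.21 Å. As judged by how far its bonds have changed, the saddle point is early.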